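How does this ring with two neighbouring nitrogens take up an imine, and where does the energy peak on the way?

Let us start with what the drawing tells us. The step as drawn runs `O=C1CC[N+:2](=[CH2:5])[N-:4]1.CC/[CH:1]=[N:7]/C>>CC[C@@H:1]1[N:4]2C(=O)CC[N:2]2[CH2:5][N:7]1C`. Take the left-hand molecule. Its five-membered ring holds a carbonyl group, two methylene groups and two nitrogens side by side. N4 carries the negative formal charge and sits next to the carbonyl carbon. N2 carries the positive formal charge, is bonded to N4 in the ring and is double-bonded to C5, a methylene end outside the ring. So C5, N2 and N4 form a chain of three atoms. Now the imine. C1 bears an ethyl group and one hydrogen, N7 bears a methyl group, and the two are double-bonded to each other.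

The step drawn here, read from left to right, is a 1,3-dipolar cycloaddition of an azomethine imine to an imine.

Match the ends of the chain to the ends of the imine, and the right-hand side of the drawing can be read. Two bonds form, C5-N7 and N4-C1. C5-N2 drops to a single bond, and N7-C1 drops to a single bond. The new ring runs through C1, N4, N2, C5 and N7. The product as drawn has two five-membered rings sharing one nitrogen-nitrogen bond. The carbonyl group stays on N4, the ethyl group on C1 and the methyl group on N7.

What the calculation has to add is the place of the transition state and its height. From here on, the setting, unless another is named: electronic energy, B3LYP-D3(BJ)/def2-SVP, the gas phase, with a barrier measured from the complex of the two partners. By bond order is meant the Wiberg bond order in the IAO basis, by charge the IAO charge.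

Now take the atom pairs C5 and N7, N4 and C1. At 1% of the stretch of the path in which the bonds change, the electronic energy at B3LYP-D3(BJ)/def2-SVP in the gas phase is 6.7 kcal/mol above the complex of the two partners, with C5-N7 at 2.73 Å (bond order 0.05), N4-C1 at 2.61 Å (0.06).

Where does the transition state lie? The transition state comes at 53% of the stretch of the path in which the bonds change. Judged by how far the bond changes have come at the transition state, 42% on average (under 40% early, over 60% late), the transition state is central; the per cent of the stretch says where it lies on the way, which is another measure. The path has a single stage. The transition state is endo: the ethyl group on C1 points to the side of N2.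

How high does it stand? The calculation finds a barrier that comes to 19.1 kcal/mol in electronic energy above the complex of the two partners at B3LYP-D3(BJ)/def2-SVP in the gas phase. Alongside it stands a barrier that comes to 20.1 kcal/mol in electronic energy above the complex of the two partners at ωB97M-V/def2-TZVP//B3LYP-D3(BJ)/def2-SVP in the gas phase.

Look again at the atoms C5, N7, N4 and C1. At 76% of the stretch of the path in which the bonds change, the electronic energy at B3LYP-D3(BJ)/def2-SVP in the gas phase is 9.0 kcal/mol above the complex of the two partners, with C5-N7 at 1.61 Å (bond order 0.85), N4-C1 at 1.93 Å (0.62).

The point at 76% of that stretch is not the path's end: its energy stands 30.7 kcal/mol above the minimum at the product end of the path. The step has a reaction energy that comes to -21.7 kcal/mol in electronic energy between the minima at the two ends of the path at B3LYP-D3(BJ)/def2-SVP in the gas phase.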